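The bonds that have to be made in `c1(/[CH:7]=[CH:8]/C(=O)c2ccc(OCC)cc2)csc2ccccc12.[CH:2]1C[CH:3]=[CH:6][CH:1]=1>>C1[C@@H:3]2[C@@H:8](C(c3ccc(cc3)OCC)=O)[C@@H:7]([C@H:2]1[CH:1]=[CH:6]2)c1c2ccccc2sc1` are C7-C2 and C8-C3. No bond has to break outright. C8-C7 falls to a single bond, as do C2-C1 and C6-C3, and C1-C6 becomes double. The reaction is a Diels-Alder reaction.

The substituents come next. On the substrate, C7 and C8 are the two alkene carbons, and each bears one hydrogen. C8 carries the carbonyl carbon of the ketone, whose other side holds the ethoxy-substituted benzene ring. C7 carries the benzothiophene ring system, bonded through a carbon of its sulfur-containing ring. In the cyclopentadiene, C2 and C3 are the ring carbons joined to the methylene carbon, and C1 and C6 each bear one hydrogen. In the product, that methylene carbon bridges C2 and C3, while C1 and C6 carry the ring's double bond.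

The two alkene carbons thus bear different groups, and this raises a question. Do the new bonds have the same length at the saddle point, and which of them has come further? The saddle point has C7-C2 at 2.13 Å and C8-C3 at 2.27 Å. The product side has a C7-C2 separation of 1.57 Å at the path's product end and C8-C3 measuring 1.57 Å at the end of the path.

Lengths are only one measure of how far each bond has changed. Throughout, GFN2-xTB provided both the charges and the Wiberg bond orders. The new bonds show a bond order of 0.35 for C7-C2 at the saddle and a bond order of 0.28 for C8-C3. The alkene bond of the substrate shows a bond order of 1.41 for C8-C7. Within the ring of the cyclopentadiene, the same structure has a bond order of 1.44 for C2-C1, a bond order of 1.40 for C1-C6 and a bond order of 1.48 for C6-C3.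

Which partner gives electrons to the other? The cyclopentadiene has given up electron density at the transition state, and the substrate has taken up electron density at the transition state.

How high does the barrier lie, and where does the step finish?

A neural network potential named OrbMol v2 supplied energies and geometries. The potential was fitted to ωB97M-V/def2-TZVPD. A small network trained on like steps at the potential's target DFT level corrected geometries and energies alike. For what comes now, gas-phase electronic energy is meant, measured from the complex of the two partners. The computation yields an 18.1 kcal/mol barrier for this step. For the step as a whole there is an energy change of -20.4 kcal/mol between the minima at either end. Only one starting conformer and arrangement of the partners was followed. The carbonyl group on the alkene lies under the diene (endo), and the other approach is not told here.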